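Note to self, bonds first, for this step: `COC(=O)[C:6]([C:5](C)=[CH2:4])=[CH2:1].c1coc([CH:8]=[O:9])n1>>COC(=O)[C:6]1=[C:5](C)[CH2:4][C@H:8](c2ncco2)[O:9][CH2:1]1`. Two bonds have to form, C4-C8 and C1-O9. Nothing is drawn as breaking outright, but the double bonds get reshuffled: C4-C5 drops to a single bond, C6-C1 drops to a single bond, C8-O9 drops to a single bond, and C5-C6 rises to a double bond.

The step drawn here, read from left to right, is a hetero-Diels-Alder reaction of a diene with a heterodienophile.

Reading the structures: C4 and C1 are the two methylene ends of the diene. C5 carries the methyl group and C6 carries the ester group. On the other partner, C8 is the aldehyde carbon, joined to the oxazole ring, and O9 is its oxygen. The drawn product has a new six-membered ring made of C1, C6, C5, C4, C8 and O9, with the ring double bond between C5 and C6, and the methyl and ester groups stay on those two carbons.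

The saddle point and the minima on both sides were optimised at B3LYP-D3(BJ)/def2-SVP, and every other level here is a single point on those geometries. At the saddle point the reacting atoms form a ring of six atoms, endo in shape. What I want to keep in mind are three questions. How high is the barrier at the geometry's own level? What does each single point give for this same saddle point? And how far does each of those numbers lie from the first one?

Convention for these notes: unless something else is named, an energy here is an electronic energy at B3LYP-D3(BJ)/def2-SVP in the gas phase and a barrier is counted from the separated molecules.

For the way up, the calculation gives a barrier of 10.9 kcal/mol above the separated molecules, in electronic energy at B3LYP-D3(BJ)/def2-SVP in the gas phase. A first single point on these geometries yields a barrier of 8.9 kcal/mol above the separated molecules, in electronic energy at PBE0-D3(BJ)/def2-SVP//B3LYP-D3(BJ)/def2-SVP in the gas phase. A second one, with a new functional on that basis set, yields a barrier of 14.4 kcal/mol above the separated molecules, in electronic energy at ωB97X-D/def2-SVP//B3LYP-D3(BJ)/def2-SVP in the gas phase. Same functional, new basis set: here I note a barrier of 18.7 kcal/mol above the separated molecules, in electronic energy at ωB97X-D/def2-TZVP//B3LYP-D3(BJ)/def2-SVP in the gas phase. The last single point brings its own functional and its own basis set, with a barrier of 13.3 kcal/mol above the separated molecules, in electronic energy at M06-2X/6-31G(d)//B3LYP-D3(BJ)/def2-SVP in the gas phase.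

Now the other end of the path, the ring against the two starting molecules. The geometry's own level has a reaction energy of -32.4 kcal/mol between the separate, relaxed molecules of the two sides, in electronic energy at B3LYP-D3(BJ)/def2-SVP in the gas phase. Next comes a reaction energy of -41.4 kcal/mol between the separate, relaxed molecules of the two sides, in electronic energy at PBE0-D3(BJ)/def2-SVP//B3LYP-D3(BJ)/def2-SVP in the gas phase. Then there is a reaction energy of -38.8 kcal/mol between the separate, relaxed molecules of the two sides, in electronic energy at ωB97X-D/def2-SVP//B3LYP-D3(BJ)/def2-SVP in the gas phase. The entry after that is a reaction energy of -31.6 kcal/mol between the separate, relaxed molecules of the two sides, in electronic energy at ωB97X-D/def2-TZVP//B3LYP-D3(BJ)/def2-SVP in the gas phase. The list closes with a reaction energy of -38.2 kcal/mol between the separate, relaxed molecules of the two sides, in electronic energy at M06-2X/6-31G(d)//B3LYP-D3(BJ)/def2-SVP in the gas phase.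

Back to the saddle point, for the shifts, in the same order of levels. For the first single point, from B3LYP-D3(BJ)/def2-SVP to PBE0-D3(BJ)/def2-SVP//B3LYP-D3(BJ)/def2-SVP the barrier, counted from the separated molecules, falls by 2.0 kcal/mol; both barriers are in electronic energy in the gas phase. For the second, from B3LYP-D3(BJ)/def2-SVP to ωB97X-D/def2-SVP//B3LYP-D3(BJ)/def2-SVP the barrier, counted from the separated molecules, rises by 3.5 kcal/mol; both barriers are in electronic energy in the gas phase. For the third, from B3LYP-D3(BJ)/def2-SVP to ωB97X-D/def2-TZVP//B3LYP-D3(BJ)/def2-SVP the barrier, counted from the separated molecules, rises by 7.8 kcal/mol; both barriers are in electronic energy in the gas phase. And for the last one, from B3LYP-D3(BJ)/def2-SVP to M06-2X/6-31G(d)//B3LYP-D3(BJ)/def2-SVP the barrier, counted from the separated molecules, rises by 2.4 kcal/mol; both barriers are in electronic energy in the gas phase.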